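The bonds to be made and broken stand between the labelled atoms of `[H]/N=[C:6](N)\[C:8]([OH:7])=[CH:4]/O>>[H]/N=[C:6](/N)[CH:4](O)/[C-:8]=[O+:7]\[H]`. C6-C4 forms. C8-C6 breaks. The bonds that change in this step: a carbon-carbon bond forms, a carbon-carbon bond breaks, a carbon-oxygen single bond becomes a double bond and a carbon-carbon double bond becomes a single bond; the members of its class, steps that start from one molecule, drawn from a public data set and recomputed here, share this pattern. In the steps of one class the same bonds change and the same ones share an atom; the members have at most 10 non-hydrogen atoms. The reactant is one open-chain molecule with three carbon atoms in a row, C8 standing between C6 and C4. C6 is an amidine carbon: it bears an imino group and an amino group, and its remaining bond goes to C8. C8 bears the hydroxyl oxygen O7 and is joined to C4 by a double bond. C4 bears a hydrogen and a second hydroxyl group, and the two hydroxyl groups thus stand on the two ends of that double bond. The drawn reactant has no formal charges. At the saddle point C4, C6 and C8 form a three-membered ring, and O7 lies outside it. New in the product is the amidine carbon C6 on C4, which now bears C6, C8, its hydrogen and its hydroxyl group, all through single bonds. C8 is bound to C4 and O7 alone, with no hydrogen, and carries a formal negative charge. O7 is doubly bound to C8, bears its hydrogen and carries a formal positive charge, and the net charge of the molecule is zero. B3LYP-D3(BJ)/def2-SVP for energies, geometries and harmonic frequencies alike, an ideal gas at 298.15 K and 1 atm; in this class one molecule passes through the saddle point, and barriers count from the minimum at the reactant end of the path. From electronic to Gibbs free energy a barrier adds three changes: zero-point energy, thermal enthalpy, and entropy times minus the temperature. This step's barrier is 68.1 kcal/mol in electronic energy and 67.5 kcal/mol in free energy: a correction of -0.6 kcal/mol. 65 of this class's steps give a median correction of -1.3 kcal/mol; their middle four fifths span -2.2 kcal/mol to -0.6 kcal/mol; the step told here lies at the upper end of that range. With only the electronic barrier of a further step in hand: take off 1.3 kcal/mol, keep 0.9 kcal/mol as margin; at least four of five counted steps lay inside. The rule's answer for this step is 66.8 kcal/mol, the calculated barrier 67.5 kcal/mol; they part by 0.7 kcal/mol: inside the margin.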